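Notes to self, starting from what the drawing gives: on the left `COC(=O)[C:9](/[CH:3]=[N:7]/CC(C)C)=[N+:4]=[N-:6]`, on the right `COC(=O)[c:9]1[cH:3][n:7](CC(C)C)[n:6][n:4]1`. As drawn, from left to right, this step is a ring closure of an alpha-diazoimine to a 1,2,3-triazole.

The two are isomers, each a single molecule. On the left the chain is open. C9 is the diazo carbon, and the methyl ester group sits on it, attached through its carbonyl carbon. N4 is the inner diazo nitrogen, drawn with the formal plus charge, and N6 is the terminal one, drawn with the formal minus charge. C3 is the imine carbon and bears one hydrogen. N7 is the imine nitrogen, and an isobutyl group sits on it, attached through a methylene. N6 carries no substituent.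

On the right stands a neutral five-membered ring of three nitrogens and two carbons. The one new bond is N7-N6, which joins the imine nitrogen to the terminal diazo nitrogen and closes that ring. No pair of atoms bonded on the left comes apart on the right. Taking a Kekulé drawing of the product, N7-C3 drops to a single bond. In that same drawing, C3-C9 rises to a double bond and C9-N4 drops to a single bond. Both formal charges are gone on the product side.

In this class one molecule becomes another; both reaction energies are taken between the reactant and the product, each at its lowest located minimum, the reactant side's energy being taken off the product side's; the geometries, the harmonic frequencies and the energies all come from one level, B3LYP-D3(BJ)/def2-SVP in the gas phase; 298.15 K, every species an ideal gas at 1 atm. The correction of this step is +3.6 kcal/mol: its reaction energy is -18.3 kcal/mol in electronic energy and -14.7 kcal/mol in free energy. This correction is made of +1.4 kcal/mol in zero-point energy and thermal enthalpy and +2.2 kcal/mol in the entropy term. Leaving the class aside and counting all 14,077 computed steps in which one molecule becomes another, none larger than 26 non-hydrogen atoms, the corrections have their median at 0.0 kcal/mol; -1.7 kcal/mol to +2.8 kcal/mol holds four in five; a step of an unknown class can go by its electronic reaction energy alone, give or take 2.8 kcal/mol. Among 92 counted steps of this class the median correction is +3.1 kcal/mol; +2.3 kcal/mol to +3.7 kcal/mol holds four in five; this step lies inside that range. The finer rule puts the reaction energy in free energy of a further step of the class at its electronic reaction energy plus 3.1 kcal/mol, margin 0.8 kcal/mol, as far as that range reaches from the median; it is the correction's spread that the margin measures: how accurate the reaction energy is at this level is another matter. On this step the coarser rule adds nothing: -18.3 kcal/mol against -14.7 kcal/mol computed, 3.6 kcal/mol apart, outside the coarser rule's margin of 2.8 kcal/mol. The class's rule yields -18.3 kcal/mol plus 3.1 kcal/mol, that is -15.2 kcal/mol, and leaves 0.5 kcal/mol to the computed -14.7 kcal/mol: inside the class's margin of 0.8 kcal/mol; here the class's rule comes nearer.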